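I start with the drawing. The step is `COc1cccc([C:6]2=[CH:1][C@H:4]([SiH3:2])[CH:3]=[CH:8]2)c1>>COc1cccc([C:6]2=[CH:8][C@@H:3]([SiH3:2])[CH:4]=[CH:1]2)c1`. The ring has five carbons. On the left, C4 carries the silyl group and one hydrogen. Its ring neighbours are C1 and C3, and each of them carries one hydrogen. C6 carries an aryl group, and that aryl group bears a methoxy group. C1 stands between C6 and C4. On the right, C3 carries the silyl group, C4 carries a hydrogen, and the aryl group stays on C6.

Now the bonds. Si2-C3 forms and Si2-C4 breaks. C4-C1 rises to a double bond, and C8-C6 rises to a double bond. C3-C8 drops to a single bond, and C6-C1 drops to a single bond.

The step drawn here, read from left to right, is a [1,5]-sigmatropic shift of a silyl group around a cyclopentadiene ring.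

That settles what changes. It leaves the energies open. How high is the saddle point between the two ends? Is that one number, or does it move with the method applied to the same structures? What does a continuum around the molecule do to it? And where does the step end, measured from its start?

I fix my terms now: the level is ωB97M-V/def2-TZVP//B3LYP-D3(BJ)/def2-SVP in the gas phase and the energies are given in electronic energy, unless something else is named; a barrier is counted from the reactant at its lowest located minimum. For this saddle point the calculation gives a barrier of 12.9 kcal/mol in electronic energy above the reactant at its lowest located minimum at ωB97M-V/def2-TZVP//B3LYP-D3(BJ)/def2-SVP in the gas phase.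

I hold on to the saddle point and ask what other methods make of it. Keeping the structures of the saddle point and of the minima on both sides as B3LYP-D3(BJ)/def2-SVP gave them, the barrier in electronic energy above the reactant at its lowest located minimum in the gas phase is 14.4 kcal/mol at B3LYP-D3(BJ)/def2-SVP, 14.4 kcal/mol at B3LYP-D3(BJ)/6-31G(d), 14.3 kcal/mol at B3LYP-D3(BJ)/def2-TZVP, 13.8 kcal/mol at ωB97X-D/def2-TZVP and 12.9 kcal/mol at ωB97M-V/def2-TZVP.

I want each change on its own, measured against the method that made the geometries. I begin with the basis set. In electronic energy in the gas phase, the change from B3LYP-D3(BJ)/def2-SVP to B3LYP-D3(BJ)/6-31G(d)//B3LYP-D3(BJ)/def2-SVP moves the barrier, counted from the reactant at its lowest located minimum, by 0.0 kcal/mol, which counts as about the same. I take the next basis set. In electronic energy in the gas phase, the change from B3LYP-D3(BJ)/def2-SVP to B3LYP-D3(BJ)/def2-TZVP//B3LYP-D3(BJ)/def2-SVP moves the barrier, counted from the reactant at its lowest located minimum, by 0.1 kcal/mol, which counts as about the same. Then I change the functional as well. In electronic energy in the gas phase, the change from B3LYP-D3(BJ)/def2-SVP to ωB97X-D/def2-TZVP//B3LYP-D3(BJ)/def2-SVP moves the barrier, counted from the reactant at its lowest located minimum, by 0.6 kcal/mol, which counts as about the same.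

The medium comes last. I have four cases to go through, two solvents with two continuum models each. I take them one at a time. Here, going from the gas phase to a conductor-like polarizable continuum model of acetonitrile at B3LYP-D3(BJ)/def2-SVP, in electronic energy, moves the barrier, counted from the reactant at its lowest located minimum, by 0.4 kcal/mol, which counts as about the same. Next, going from the gas phase to the SMD (solvation model based on density) continuum model of acetonitrile at B3LYP-D3(BJ)/def2-SVP, in electronic energy, moves the barrier, counted from the reactant at its lowest located minimum, by 0.3 kcal/mol, which counts as about the same. I turn to the other solvent. Here, going from the gas phase to a conductor-like polarizable continuum model of toluene at B3LYP-D3(BJ)/def2-SVP, in electronic energy, moves the barrier, counted from the reactant at its lowest located minimum, by 0.2 kcal/mol, which counts as about the same. Then, going from the gas phase to the SMD (solvation model based on density) continuum model of toluene at B3LYP-D3(BJ)/def2-SVP, in electronic energy, moves the barrier, counted from the reactant at its lowest located minimum, by 0.1 kcal/mol, which counts as about the same.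

One question remains: where does the step lead? The step has a reaction energy of 0.0 kcal/mol in electronic energy between the minima at the two ends of the path at B3LYP-D3(BJ)/def2-SVP in the gas phase. It also has a reaction energy of 0.1 kcal/mol in electronic energy between the minima at the two ends of the path at ωB97M-V/def2-TZVP//B3LYP-D3(BJ)/def2-SVP in the gas phase.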